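`C[O:9][C:1]#N.O[C:4](O)=[O:3]`

On the left of the drawn equation the methoxy oxygen O9 carries a methyl group and is joined to C1, and C1 in turn carries the nitrile nitrogen through a triple bond: this is `C[O:9][C:1]#N`. The second molecule, `O[C:4](O)=[O:3]`, has C4 at its centre, with two hydroxyl groups on it and a double bond to O3. The reaction as drawn is `C[O:9][C:1]#N.O[C:4](O)=[O:3]>>C[O:9][C:4](O)(O)[O:3][C:1]#N`.

Read from left to right, the equation moves the methoxy group from C1 to C4, and O3 takes the place of O9 on C1. Two bonds form, O9-C4 and C1-O3; one breaks, O9-C1; and C4-O3 drops to a single bond. C4 ends up with four oxygens around it: O9, O3 and the two hydroxyl oxygens. C1 keeps its triple bond to nitrogen and has O3 as its new neighbour. No hydrogen changes its place in the equation, and the methyl group stays on O9. At the transition state the reacting atoms O9, C1, O3 and C4 form a ring of four atoms.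

From these structures alone the forecaster reasoned that the electronics would be unfavourable for a low barrier. It reasoned that O3 would be a poor nucleophile toward C1. The forecaster argued that O9 would have to become a donor toward C4 at the same moment. A four-membered arrangement should force the migrating oxygen to bridge two carbons through bent partial bonds, and neither partner would have a group to ease this. The forecaster concluded that the climb should be tall. Within the single saddle the motions were expected to be uneven. The forecaster judged the addition of O9 to the carbonyl and the approach of O3 toward C1 to be the easy parts. The cleavage of O9-C1 was thought to be the costly part. The forecaster inferred that C1-O3 should change before O9-C1, and that the path would read as two stages around one saddle. The forecaster assumed that the product would hold scant advantage over the reactants. The transition state should therefore be central, neither very early nor very late.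

The calculation follows the path from the reactant end to the product end. What follows is electronic energy at B3LYP-D3(BJ)/def2-SVP in the gas phase wherever nothing else is named, with each barrier counted from the complex of the two partners. Bond orders are Wiberg bond orders in the IAO basis.

The quantities to watch are the three distances in the ring and the bond orders that go with them, taken at a point on the climb. At 25% of the stretch of the path in which the bonds change the electronic energy at B3LYP-D3(BJ)/def2-SVP in the gas phase is 50.4 kcal/mol above the complex of the two partners, with O9-C4 at 2.05 Å (bond order 0.10), C1-O3 at 1.87 Å (0.21), O9-C1 at 1.35 Å (1.03).

Next along the path comes the saddle point itself. Where does it lie? The transition state comes at 51% of the stretch of the path in which the bonds change. Regarding the location of the saddle, the blind forecast that the transition state would be central holds: judged by how far the bond changes have come, the transition state is central.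

And how high is it? The calculation places the saddle at a barrier of 72.3 kcal/mol in electronic energy above the complex of the two partners at B3LYP-D3(BJ)/def2-SVP in the gas phase; beside it stands a barrier of 70.8 kcal/mol in electronic energy above the complex of the two partners at ωB97M-V/def2-TZVP//B3LYP-D3(BJ)/def2-SVP in the gas phase. On the height of the climb, the blind forecast of 42.0 kcal/mol for the barrier in electronic energy above the complex of the two partners at B3LYP-D3(BJ)/def2-SVP in the gas phase was 30.3 kcal/mol too low.

The next question concerns the three bonds themselves: how do they stand against each other along the stretch? C1-O3 is half changed at 48% of the stretch of the path in which the bonds change; O9-C1 is half changed at 54% of that stretch; O9-C4 is half changed at 57% of that stretch. The blind forecast that C1-O3 would change before O9-C1 along the path has the numbers leaning in its favour: they put C1-O3 ahead, though not by enough on every measure for a firm call. The overall form of the path is the remaining matter: the forecast that the path would run in two stages does not hold: the path has a single stage.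

On the other side of the saddle the ring deserves a second look, through the same three bonds. At 74% of the stretch of the path in which the bonds change the electronic energy at B3LYP-D3(BJ)/def2-SVP in the gas phase is 56.1 kcal/mol above the complex of the two partners, with O9-C4 at 1.54 Å (bond order 0.76), C1-O3 at 1.37 Å (0.98), O9-C1 at 1.81 Å (0.26). At 74% of that stretch the path is not yet at its end: the energy there lies 34.8 kcal/mol above the minimum at the product end of the path. The calculation finds a reaction energy in electronic energy between the minima at the two ends of the path at B3LYP-D3(BJ)/def2-SVP in the gas phase that comes to 21.3 kcal/mol. At this level, and between these minima, the product lies higher than the forecaster's guess of a scant advantage over the reactants implied.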